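`N[C:2](C[CH2:3][CH:4]=O)=[O:8]`

The ring in which the bonds change has four atoms at the saddle point, C2, C3, C4 and O8, and the step as drawn is `N[C:2](C[CH2:3][CH:4]=O)=[O:8]>>N[C:2]1([O:8][CH:4]=O)C[CH2:3]1`. The steps classed with this one are steps that start from one molecule, taken from two public data sets and computed anew; they share one pattern of bonds with it: a carbon-carbon bond forms, a carbon-oxygen bond forms, a carbon-carbon bond breaks and a carbon-oxygen double bond becomes a single bond. Of a structure only the changing bonds, and which of them have an atom in common, decide on membership; 10 non-hydrogen atoms is the largest member's size. The reactant is an unbranched chain of four carbons with a primary amide at one end and an aldehyde at the other. C2 is the amide carbon: it bears the amino group and a double bond to O8. C4 is the aldehyde carbon, with one hydrogen and a doubly bonded oxygen that has no label. Two methylene groups link them, an unlabelled one on C2 and then C3, which is bonded to C4 and bears two hydrogens. C3-C4 breaks and C3-C2 forms, so C3 exchanges the aldehyde carbon for the amide carbon as a neighbour. C4-O8 forms, and C2-O8 drops to a single bond. The product is a cyclopropane, its three-membered ring made of C2, C3 and the unlabelled methylene. C2 now bears the amino group and O8, and O8 carries C4 as a formyl group, which makes the new oxygen link a formate ester. B3LYP-D3(BJ)/def2-SVP, gas phase, for energies, geometries and harmonic frequencies alike; in this class one molecule passes through the saddle point, and both barriers count from the minimum at the reactant end of the path. No vibration is ever at rest; what all of them keep at absolute zero is the zero-point energy, and its change enters the barrier. The electronic barrier of this step, 73.7 kcal/mol, becomes 72.0 kcal/mol with zero-point energy: the correction amounts to -1.7 kcal/mol. 118 of this class's steps give a median correction of -2.3 kcal/mol; their middle four fifths span -3.8 kcal/mol to -1.5 kcal/mol; the step told here lies inside that range. An estimate for a further step of the class: its electronic barrier with 2.3 kcal/mol taken off, give or take 1.5 kcal/mol; at least four counted steps in five bear that out. Applied here the rule yields 71.4 kcal/mol, the calculation 72.0 kcal/mol; that leaves 0.6 kcal/mol, which is inside the margin.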